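The groups around the reacting atoms can be read from the drawing: `CC(C)(C)OC(=O)[CH2:1][C:7](=O)[CH:5]=[N+:6]=[N-:3]>>CC(C)(C)OC(=O)[CH2:1][CH:5]=[C:7]=O.[N:6]#[N:3]`. As drawn, from left to right, this step is a Wolff rearrangement. In the reactant, C7 is a ketone carbon that bears its carbonyl oxygen and is joined to two further carbons. On one side stands C5, which bears one hydrogen and the diazo group, with a formal positive charge on N6 and a formal negative charge on N3. On the other side stands C1, a methylene carbon that also carries the carbonyl carbon of the tert-butyl ester group. Two bonds break, C1-C7 and C5-N6, and one forms, C1-C5. The two nitrogen atoms leave as dinitrogen, in which N6-N3 is a triple bond. In the organic product, a ketene, C7-C5 rises to a double bond, while C7 keeps its double bond to oxygen and C5 bears C1 and its one hydrogen. Both barriers are electronic energies in the gas phase, counted from the reactant at its lowest located minimum, on geometries from B3LYP-D3(BJ)/def2-SVP. The barrier of this step: 45.1 kcal/mol at B3LYP-D3(BJ)/def2-SVP; 39.2 kcal/mol at B3LYP-D3(BJ)/def2-TZVP; the move, -5.9 kcal/mol. Eight of ten of the 107 steps of its class computed alike show a move between -6.2 kcal/mol and -4.9 kcal/mol, with a median of -5.7 kcal/mol: this step lies inside that span. Add the class's median to a barrier at B3LYP-D3(BJ)/def2-SVP: in eight of ten or more of these steps the sum lay within 0.8 kcal/mol of the barrier at B3LYP-D3(BJ)/def2-TZVP; on a next step of the class allow for as much. Taken as it is, this step's barrier at B3LYP-D3(BJ)/def2-SVP misses the one at B3LYP-D3(BJ)/def2-TZVP by 5.9 kcal/mol; the sum with the median, 39.4 kcal/mol, is 0.2 kcal/mol off, within the allowance. This step is itself among the 107 steps counted.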